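A methyl group, a nitro group and a trifluoromethyl group sit on the three carbons that react in `C[C:1]#[N+:3][O-:5].O=[N+]([O-])/[CH:6]=[CH:9]/C(F)(F)F>>C[C:1]1=[N:3][O:5][C@H:9](C(F)(F)F)[C@H:6]1[N+](=O)[O-]`. As drawn, from left to right, this step is a 1,3-dipolar cycloaddition of a nitrile oxide to an alkene.

The nitrile oxide `C[C:1]#[N+:3][O-:5]` is drawn as an open chain. C1 bears the methyl group and no hydrogen, a triple bond joins C1 to N3, and a single bond joins N3 to O5. N3 carries a formal positive charge and O5 a formal negative charge. The alkene `O=[N+]([O-])/[CH:6]=[CH:9]/C(F)(F)F` has its double bond between C6 and C9, and its two substituents stand trans as drawn. C6 bears one hydrogen and the nitro group, attached through its nitrogen. C9 bears one hydrogen and the trifluoromethyl group, attached through its carbon. The nitro group has its own pair of formal charges, and none of its atoms is among the labelled ones.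

Two bonds form in this step. The new bond C1-C6 joins the carbon end of the nitrile oxide to the carbon that bears the nitro group. The new bond O5-C9 joins the oxygen end to the carbon that bears the trifluoromethyl group. C1-N3 drops to a double bond, and C6-C9 drops to a single bond.

The product `C[C:1]1=[N:3][O:5][C@H:9](C(F)(F)F)[C@H:6]1[N+](=O)[O-]` holds a new ring of five atoms, closed by these two new bonds. In it, N3 and O5 carry no formal charge, C1 keeps its methyl group, and C6 and C9 are drawn as stereocentres, each with its hydrogen and its original substituent.

Both barriers are electronic energies in the gas phase, counted from the separated molecules, on geometries from B3LYP-D3(BJ)/def2-SVP. -7.3 kcal/mol: by so much this step's barrier moves from B3LYP/def2-SVP, 10.0 kcal/mol, to B3LYP-D3(BJ)/def2-SVP, 2.7 kcal/mol. For that change the class's median is -7.7 kcal/mol over 1,453 steps computed alike; eight of ten lie between -9.1 kcal/mol and -6.3 kcal/mol; this step lies inside that span. Add the class's median to a barrier at B3LYP/def2-SVP: in eight of ten or more of these steps the sum lay within 1.4 kcal/mol of the barrier at B3LYP-D3(BJ)/def2-SVP; on a next step of the class allow for as much. This step's own sum, 2.3 kcal/mol, misses its barrier at B3LYP-D3(BJ)/def2-SVP by 0.4 kcal/mol: within the allowance.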